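`C/[N+:7]([CH2-:5])=[CH:6]/[C:1](C)=O.COC(=O)O[CH:2]=[CH2:3]>>COC(=O)O[C@H:2]1[CH2:5][N:7](C)[C@H:6]([C:1](C)=O)[CH2:3]1`

`C/[N+:7]([CH2-:5])=[CH:6]/[C:1](C)=O.C[CH:2]=[CH2:3]>>C[N:7]1[CH2:5][C@@H:2](C)[CH2:3][C@@H:6]1[C:1](C)=O`

One class holds both reactions shown: taken from left to right as drawn, either one is a 1,3-dipolar cycloaddition of an azomethine ylide to an alkene.

One thing separates these two drawings: the group on C2, which is methoxycarbonyloxy in the methoxycarbonyloxy member and methyl in the methyl member. On the left-hand side of each reaction stand two molecules. One is the same azomethine ylide in both, with the methylene end C5 and the carbon C6 joined through N7. C6 carries an acetyl group through C1, and N7 carries a methyl group. The other molecule is the alkene, with its double bond between C3 and C2 and C3 as a bare methylene end. On the right-hand side stands one molecule, a five-membered ring made of C2, C3, C6, N7 and C5. Two bonds form in both reactions: C6-C3 and C5-C2. C3-C2 drops to a single bond. The carbon-nitrogen double bond of the ylide drops to a single bond as well, and the formal charges on N7 and C5 are gone. No link between two atoms is gone outright. The changed group sits directly on C2, an atom whose bonds change: an alkene carbon on the left-hand side, and on the right-hand side a ring carbon bonded to C3 and C5.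

For both members the reaction energy is taken between the separate, relaxed molecules of the two sides, right-hand side less left-hand side; structures are not part of the comparison: reactants and products are those optimised at B3LYP-D3(BJ)/def2-SVP for both levels; reaction energies are ranked with their signs, the more negative being the lower, and not ranked at 1.0 kcal/mol or less apart; only the level changes; the reaction energies stay electronic and in the gas phase.

At B3LYP-D3(BJ)/def2-SVP the reaction energy of the methoxycarbonyloxy member is -51.4 kcal/mol and that of the methyl member -50.9 kcal/mol; the two differ by 0.5 kcal/mol: too close to call.

Taken at ωB97M-V/def2-TZVP, the reaction energy is -57.9 kcal/mol in the methoxycarbonyloxy member's case and -56.8 kcal/mol in the methyl member's; the methoxycarbonyloxy member's reaction energy is the lower of the two, by 1.1 kcal/mol.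

The difference, the methyl member's reaction energy less the methoxycarbonyloxy member's, is itself a reaction energy: that of a formal exchange, the methyl member's reaction run forwards and the methoxycarbonyloxy member's run backwards.

From B3LYP-D3(BJ)/def2-SVP to ωB97M-V/def2-TZVP, -6.5 kcal/mol is the shift of the methoxycarbonyloxy member's reaction energy and -5.9 kcal/mol that of the methyl member's; the difference was +0.5 kcal/mol and becomes +1.1 kcal/mol: a change of 0.6 kcal/mol.

In this class, where 603 pairs of 487 reactions are counted, this change of level shifts a reaction energy by 6.5 kcal/mol and the difference within a pair by 0.8 kcal/mol, median sizes; in eight pairs out of ten the difference changes by at most 1.4 kcal/mol; a lower member is named at B3LYP-D3(BJ)/def2-SVP in 488 pairs; at ωB97M-V/def2-TZVP that member stays lower in 442, gives way in 2, and the call is too close in 44; this pair is one of the pairs counted for the class.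

Given a further pair from this class, the difference at B3LYP-D3(BJ)/def2-SVP serves as the estimate at ωB97M-V/def2-TZVP, to within 1.4 kcal/mol eight times out of ten; in 442 of the 488 ranked pairs the lower member stays the same; a difference changes by 0.8 kcal/mol in the median, a reaction energy on its own shifts by 6.5 kcal/mol: at least twice as much; agreement between the two settings is counted; the accuracy of either level is a separate matter.

This pair: a change of 0.6 kcal/mol in the difference, within the 1.4 kcal/mol that covers eight pairs in ten; at B3LYP-D3(BJ)/def2-SVP no lower member can be named, while at ωB97M-V/def2-TZVP the methoxycarbonyloxy member lies lower.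

How often such an estimate holds was counted on some computed cases of the class; for further cases it may hold less often.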